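`Br[c:4]1[n:7][n:8][cH:6][n:2][n:5]1.C[C:3]#[CH:9]`

Notes to self on this one. Bromine sits on C4 of the ring and hydrogen on C6. C4 has N5 and N7 as ring neighbours, and C6 has N2 and N8. On the alkyne, the methyl group sits on C3 and hydrogen on C9.

The step as drawn: `Br[c:4]1[n:7][n:8][cH:6][n:2][n:5]1.C[C:3]#[CH:9]>>C[C:3]1=[CH:9][C@:4]2(Br)[N:7]=[N:8][C@H:6]1[N:2]=[N:5]2`.

The step drawn here, read from left to right, is a Diels-Alder reaction of an azine with an alkyne.

Two new bonds form, C4-C9 and C6-C3. In the drawn adduct C9-C3 is a double bond, as are N5-N2 and N7-N8.

The forecaster reasoned that the four ring nitrogens and the bromine would make the ring the acceptor and the alkyne the donor. It judged the alkyne a weak donor and a stiff partner, and it guessed a value for the barrier from that mismatch. The forecaster expected C9 to carry the larger donor coefficient and C4 to be the more electrophilic ring carbon. The forecaster concluded that C4-C9 would change before C6-C3. It expected a path in one stage through a single transition state, with the forming bonds roughly midway and the transition state central.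

Now the path. What follows is electronic energy at B3LYP-D3(BJ)/def2-SVP in the gas phase, with each barrier counted from the complex of the two partners, wherever nothing else is named. By bond order is meant the Wiberg bond order in the IAO basis, by charge the IAO charge.

The atoms to watch are C4, C9, C6 and C3: the point at 5% of the stretch of the path in which the bonds change has an electronic energy at B3LYP-D3(BJ)/def2-SVP in the gas phase of 10.7 kcal/mol above the complex of the two partners, with 2.55 Å for C4-C9 (bond order 0.07), 2.59 Å for C6-C3 (0.06).

Where does the transition state lie? 42% of the stretch of the path in which the bonds change lies before the transition state. The blind forecast that the transition state would be central does not hold: early or late is judged here by the bond orders: on average the two forming bonds have come 32% of their way at the transition state (early under 40%, late over 60%), which makes it early; the place on the way, in per cent of the stretch, is a second measure.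

And how do C4-C9 and C6-C3 compare at that point? At the transition state, C4-C9 and C6-C3 are about equally far along.

How high is the climb? The calculation gives a barrier that comes to 22.3 kcal/mol above the complex of the two partners, in electronic energy at ωB97M-V/def2-TZVP//B3LYP-D3(BJ)/def2-SVP in the gas phase. Beside it stands a barrier that comes to 20.5 kcal/mol above the complex of the two partners, in electronic energy at B3LYP-D3(BJ)/def2-SVP in the gas phase. The blind forecast of 21.0 kcal/mol for the barrier in electronic energy above the complex of the two partners at B3LYP-D3(BJ)/def2-SVP in the gas phase turned out 0.5 kcal/mol too high, which counts as a hit.

Do the two new bonds change together or one after the other? The blind forecast that C4-C9 would change before C6-C3 along the path does not hold: along the path C4-C9 and C6-C3 change together. Along the way, C4-C9 is half changed at 55% of the stretch of the path in which the bonds change, and C6-C3 is half changed at 57% of that stretch.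

On the shape of the path, the blind forecast that the path would run in one stage holds: along the path the bonds change in one stage.

Back to C4-C9 and C6-C3: the point at 97% of the stretch of the path in which the bonds change has an electronic energy at B3LYP-D3(BJ)/def2-SVP in the gas phase of 25.3 kcal/mol below the complex of the two partners, with 1.58 Å for C4-C9 (bond order 0.97), 1.58 Å for C6-C3 (0.94).

At 97% of that stretch the path is not yet at its end: the energy there lies 7.1 kcal/mol above the minimum at the product end of the path. Next comes a reaction energy of -32.4 kcal/mol between the minima at the two ends of the path, in electronic energy at B3LYP-D3(BJ)/def2-SVP in the gas phase.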